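Question: follow the exo cycloaddition of `CC(=O)[N-:8][N+:3](C)=[CH2:6]` with `N#C[CH:2]=[CH2:5]` along its computed path and say where the transition state lies, how the two new bonds develop and how high the barrier is.

Answer. At the reactant end the two partners are still separate molecules. In the ylide, the negatively charged nitrogen N8 bears the acetyl group and is bonded to the positively charged N3, which carries a methyl group and is drawn with a double bond to the methylene carbon C6. In the alkene, C2 bears the cyano group and is doubly bonded to the methylene end C5. The product is `CC(=O)[N:8]1[N:3](C)[CH2:6][C@@H:2](C#N)[CH2:5]1`, a five-membered ring made of two nitrogen atoms and three carbon atoms. To reach it, C6-C2 forms and N8-C5 forms. In the drawn structures C6-N3 drops to a single bond, and C2-C5 drops to a single bond. The whole change reads `CC(=O)[N-:8][N+:3](C)=[CH2:6].N#C[CH:2]=[CH2:5]>>CC(=O)[N:8]1[N:3](C)[CH2:6][C@@H:2](C#N)[CH2:5]1`.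

Three questions are open. Where on the path does the transition state lie? At which point does each new bond reach the middle of its change? How high is the climb?

Two conventions come before any number. On the bonds, bond orders are Wiberg bond orders in the IAO basis. On the energies, what follows is electronic energy at B3LYP-D3(BJ)/def2-SVP in the gas phase wherever nothing else is named, with each barrier counted from the complex of the two partners.

The place to look at the start of the stretch is the pair of gaps between the partners, carbon to carbon and nitrogen to carbon. In the calculation, at 2% of the stretch of the path in which the bonds change the electronic energy at B3LYP-D3(BJ)/def2-SVP in the gas phase is 1.2 kcal/mol above the complex of the two partners, with C6-C2 at 2.88 Å (bond order 0.06), N8-C5 at 2.50 Å (0.12).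

Next comes the question of the top of the path. On the optimised path, the transition state lies at 43% of the stretch of the path in which the bonds change. By the measure of the bonds, judged by how far the bond changes have come, the transition state is early. As for the number of stages, the path has a single stage.

Beyond the top, each new bond is followed by its own bond order. For the nitrogen end, N8-C5 reaches half of its change at 54% of the stretch of the path in which the bonds change. For the carbon end, C6-C2 reaches half of its change at 62% of that stretch.

With both of these marks passed, the same two contacts are worth a second look, now on the product side of the path. There, at 73% of the stretch of the path in which the bonds change the electronic energy at B3LYP-D3(BJ)/def2-SVP in the gas phase is 6.7 kcal/mol below the complex of the two partners, with C6-C2 at 2.03 Å (bond order 0.63), N8-C5 at 1.76 Å (0.76).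

What remains is the height of the climb. The saddle point of the exo path stands for a barrier of 4.8 kcal/mol in electronic energy above the complex of the two partners at B3LYP-D3(BJ)/def2-SVP in the gas phase. A single-point energy on the same geometries yields a barrier of 7.9 kcal/mol in electronic energy above the complex of the two partners at ωB97M-V/def2-TZVP//B3LYP-D3(BJ)/def2-SVP in the gas phase.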